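Which bonds are new and which are gone in the step `[N-:9]=[N+:5]=[O:7].C1CC([CH:3]=[CH2:2])C1>>C1CC([C@@H:3]2[N:9]=[N:5][O:7][CH2:2]2)C1`? As drawn, from left to right, this step is a 1,3-dipolar cycloaddition of nitrous oxide to an alkene. The alkene `[CH2:2]=[CH:3]C1CCC1` carries a cyclobutyl group on C3, and C2 is its unsubstituted methylene end. In `[N-:9]=[N+:5]=[O:7]`, a chain of three atoms, N9 is the terminal nitrogen with the formal negative charge, N5 the central nitrogen with the formal positive charge, and O7 the terminal oxygen. The reacting atoms of the alkene are C2 and C3, and those of the chain are its two ends, O7 and N9. The product `C1CC([C@H:3]2[CH2:2][O:7][N:5]=[N:9]2)C1` is a single neutral molecule built on a five-membered ring of C2, C3, N9, N5 and O7. Two bonds are new: O7-C2 forms at the methylene end, and N9-C3 forms at the carbon that bears the cyclobutyl group. No pair of atoms loses its bond outright: C2-C3 drops to a single bond, and O7-N5 drops to a single bond. The formal charges on N9 and N5 are gone on the product side, and C3 is drawn with a defined configuration. Energies, geometries and harmonic frequencies alike come from B3LYP-D3(BJ)/def2-SVP, gas phase; in this class two molecules become one; both reaction energies are differences between the separate, relaxed molecules of the two sides, product side less reactant side; each species counts as an ideal gas at 1 atm, 298.15 K. This step has an electronic reaction energy of -8.9 kcal/mol; in free energy it stands at 5.5 kcal/mol: a correction of +14.4 kcal/mol. The entropy term alone comes to +12.1 kcal/mol: the product is one molecule where two moved and turned freely, and that motion is now vibration; the rest of the correction, +2.3 kcal/mol, is zero-point energy and thermal enthalpy. For the 22,021 computed steps of whatever class in which two molecules become one, the largest with 28 non-hydrogen atoms, the median correction is +18.1 kcal/mol, four in five from +16.1 kcal/mol to +19.7 kcal/mol; without a class to go by, the estimate is the electronic reaction energy plus 18.1 kcal/mol, give or take 2.0 kcal/mol. That count is mostly of cycloadditions, though, and a whole class of any kind can lie outside its margin, often at about 15 kcal/mol. +14.3 kcal/mol is the median correction of 152 counted steps of this one class; four in five of them lie from +13.6 kcal/mol to +15.3 kcal/mol; this step's own correction lies inside that range. The finer rule puts the reaction energy in free energy of a further step of the class at its electronic reaction energy plus 14.3 kcal/mol, margin 1.0 kcal/mol, that range's farthest reach from its median; a margin here is on the correction alone, not on the reaction energy's own accuracy. This step by the coarser rule: 9.2 kcal/mol, against 5.5 kcal/mol from the calculation, a gap of 3.7 kcal/mol, outside that rule's margin of 2.0 kcal/mol. With the class known, -8.9 kcal/mol plus 14.3 kcal/mol comes to 5.4 kcal/mol, which leaves 0.1 kcal/mol to the computed 5.5 kcal/mol, inside the class's margin of 1.0 kcal/mol; of the two the class's rule lands nearer.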